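Start with the drawing and with what sits on the reacting atoms: `Br[C:4]([CH:5]=[CH2:6])=[CH2:2].C1COC(C[CH:7]=[O:1])O1>>Br[C:4]1=[CH:5][CH2:6][C@@H:7](CC2OCCO2)[O:1][CH2:2]1`. Bromine sits on C4, inside the diene, between C2 and C5. C2 and C6 are the bare methylene ends. And the other partner? C7 is the aldehyde carbon, double-bonded to O1, and one methylene links it to the dioxolane ring. Which bonds must change? C6-C7 forms and C2-O1 forms, and a ring of six atoms closes. C5-C4 rises to a double bond, while C6-C5, C4-C2 and C7-O1 each drop to a single bond.

As drawn, from left to right, this step is a hetero-Diels-Alder reaction of a diene with a heterodienophile.

What could you reason from the structures alone? The forecaster reasoned that a plain aliphatic aldehyde was a poor partner for a diene. It expected the bromine to perturb the diene only weakly. The forecaster concluded that the carbonyl would not be polarized enough to react easily. The forecaster reasoned that trading two pi bonds for two sigma bonds would release energy. It expected the new carbon-oxygen bond to repay the strong carbonyl pi bond only in part. The forecaster concluded that the energy released would be smaller than in an all-carbon case.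

How high is the climb? Here are the ground rules: the level is ωB97M-V/def2-TZVP//B3LYP-D3(BJ)/def2-SVP in the gas phase, the energies are given in electronic energy and a barrier is counted from the separated molecules, unless something else is named. The calculation arrives at a barrier that comes to 25.6 kcal/mol above the separated molecules, in electronic energy at ωB97M-V/def2-TZVP//B3LYP-D3(BJ)/def2-SVP in the gas phase. The blind forecast of 31.0 kcal/mol for the barrier in electronic energy above the separated molecules at ωB97M-V/def2-TZVP//B3LYP-D3(BJ)/def2-SVP in the gas phase was 5.4 kcal/mol too high.

Now change the kind of energy. Zero-point energy is the vibrational energy that a molecule retains even in its lowest state. With that term you reach a barrier that comes to 27.7 kcal/mol above the separated molecules, in electronic energy with zero-point energy at ωB97M-V/def2-TZVP//B3LYP-D3(BJ)/def2-SVP in the gas phase. Next comes a barrier that comes to 26.8 kcal/mol above the separated molecules, in enthalpy at ωB97M-V/def2-TZVP//B3LYP-D3(BJ)/def2-SVP in the gas phase. Free energy in the harmonic treatment gives a barrier that comes to 41.4 kcal/mol above the separated molecules, in free energy (harmonic, 1 atm) at ωB97M-V/def2-TZVP//B3LYP-D3(BJ)/def2-SVP in the gas phase. Treating the low modes separately, you get a barrier that comes to 42.3 kcal/mol above the separated molecules, in free energy (low modes after Grimme, 1 atm) at ωB97M-V/def2-TZVP//B3LYP-D3(BJ)/def2-SVP in the gas phase. What about the standard state? The harmonic treatment then has a barrier that comes to 39.5 kcal/mol above the separated molecules, in free energy (harmonic, 1 M) at ωB97M-V/def2-TZVP//B3LYP-D3(BJ)/def2-SVP in the gas phase. The low-mode treatment has a barrier that comes to 40.4 kcal/mol above the separated molecules, in free energy (low modes after Grimme, 1 M) at ωB97M-V/def2-TZVP//B3LYP-D3(BJ)/def2-SVP in the gas phase.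

From where do you count? Every barrier up to here started from the separated molecules. Take the complex as your zero and you find a barrier that comes to 28.1 kcal/mol above the complex of the two partners, in electronic energy at ωB97M-V/def2-TZVP//B3LYP-D3(BJ)/def2-SVP in the gas phase. With free energy as the measure, the same zero gives a barrier that comes to 32.2 kcal/mol above the complex of the two partners, in free energy (low modes after Grimme, 1 atm) at ωB97M-V/def2-TZVP//B3LYP-D3(BJ)/def2-SVP in the gas phase.

Where does the step lead? The path closes with a reaction energy that comes to -25.0 kcal/mol between the minima at the two ends of the path, in electronic energy at ωB97M-V/def2-TZVP//B3LYP-D3(BJ)/def2-SVP in the gas phase. The path also shows a reaction energy that comes to -23.1 kcal/mol between the minima at the two ends of the path, in electronic energy at B3LYP-D3(BJ)/def2-SVP in the gas phase. The two sides show a reaction energy that comes to -30.0 kcal/mol between the separate, relaxed molecules of the two sides, in electronic energy at ωB97M-V/def2-TZVP//B3LYP-D3(BJ)/def2-SVP in the gas phase. The blind forecast of -19.0 kcal/mol for the reaction energy in electronic energy between the separate, relaxed molecules of the two sides at ωB97M-V/def2-TZVP//B3LYP-D3(BJ)/def2-SVP in the gas phase was 11.0 kcal/mol too high.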